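How far does the ring oxygen have to travel from the carbon bearing the chlorine before this ring lets go? Let us put the step on the board: `C[C@:8]1(Cl)[CH:2]=[CH:9][O:5]1>>C/[C:8](Cl)=[CH:2]\[CH:9]=[O:5]`. As drawn, from left to right, this step is a four-electron ring opening of a 2H-oxete.

We take the left side slowly. The reactant has a four-membered ring of one oxygen and three carbons. C8 carries a methyl group and a chlorine atom and is bonded to O5 and C2. C2 and C9 share the ring double bond, and each of them carries one hydrogen. O5 is bonded to C8 and C9.

Now we walk around the ring to the right side. O5-C8 breaks, and no new bond forms between atoms that were apart. O5-C9 rises to a double bond, C2-C8 rises to a double bond, and C9-C2 drops to a single bond. All four ring bonds take part, and this leaves us with some open questions. Does the break of O5-C8 run ahead of the three changes of order, or do all four move as one? Where between the two ends does the saddle point lie? Does the oxygen take up charge as it departs?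

Charges are IAO charges and bond orders are Wiberg bond orders in the IAO basis, at B3LYP-D3(BJ)/def2-SVP. We start with the distance in our opening question: the reactant has an O5-C8 distance of 1.47 Å at the reactant end of the path, and the saddle point has an O5-C8 distance of 2.02 Å at the transition state. At the saddle point, the calculation finds an O5-C8 bond order of 0.45, and O5-C8 has made 54% of its change in bond order. The three other ring bonds stand at an O5-C9 bond order of 1.38, a C2-C8 bond order of 1.21 and a C9-C2 bond order of 1.50. What does this make of the path as a whole? The saddle point is central, and along the path the bonds change in one stage.

Next we turn to the two ends of the breaking bond. For the oxygen, we set O5 with a charge of -0.37 e at the reactant end of the path beside O5 with a charge of -0.44 e at the transition state. For the carbon, we set C8 with a charge of 0.26 e at the reactant end of the path beside C8 with a charge of 0.22 e at the transition state.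

That brings us to the height of the climb, and we fix our convention here. Energies are given in electronic energy at ωB97M-V/def2-TZVP//B3LYP-D3(BJ)/def2-SVP in the gas phase, unless something else is named, and a barrier is counted from the reactant at its lowest located minimum. The calculation gives a barrier in electronic energy above the reactant at its lowest located minimum at ωB97M-V/def2-TZVP//B3LYP-D3(BJ)/def2-SVP in the gas phase that comes to 24.5 kcal/mol. And where does the open-chain product leave us? The step ends with a -23.3 kcal/mol reaction energy in electronic energy between the separate, relaxed molecules of the two sides at ωB97M-V/def2-TZVP//B3LYP-D3(BJ)/def2-SVP in the gas phase.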